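Note to self, groups first, reading `FC(F)(F)[C:7]1=[CH:8][CH2:6]O[CH2:5]1>>FC(F)(F)[c:7]1[cH:8][cH:6]o[cH:5]1.[H][H]`: the trifluoromethyl group sits on C7, and C7 is bonded to C5, one of the two carbons that give up a hydrogen. The other such carbon, C6, is bonded to C8, which carries one hydrogen and no substituent. The ring oxygen is bonded to both C5 and C6, so each of these carbons has oxygen as a direct neighbour.

The step drawn here, read from left to right, is a loss of dihydrogen from a five-membered ring (a 1,4-elimination across the ring).

The reactant is a dihydrofuran. Going round the ring as drawn: C5, C7, C8, C6, then the oxygen, five atoms in all, with one ring double bond, between C7 and C8. C5 and C6 are both methylene carbons. C6 carries H6 and one unnamed hydrogen; C5 carries H5 and one unnamed hydrogen. Worth keeping straight: the surroundings of the two carbons differ, with the substituted alkene carbon beside C5 and the unsubstituted one beside C6.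

Two bonds break and one forms. H6-C6 breaks, C5-H5 breaks, and H6-H5 forms, which makes up the whole of the small product, dihydrogen. Everything else happens to bond orders inside the ring: C6-C8 rises to a double bond, C7-C5 rises to a double bond and C8-C7 drops to a single bond. That gives the furan, in which C5 and C6 each bear one hydrogen. Both carbon-oxygen bonds are drawn single on each side, and the trifluoromethyl group stays on C7.

Geometries from B3LYP-D3(BJ)/def2-SVP; on them electronic energies in the gas phase, barriers from the reactant at its lowest located minimum.

This step's barrier is 51.8 kcal/mol at B3LYP-D3(BJ)/def2-SVP and 54.7 kcal/mol at ωB97M-V/def2-TZVP: it moves by +2.9 kcal/mol.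

Eight of ten of the 149 steps of its class computed alike show a move between +2.2 kcal/mol and +3.6 kcal/mol, with a median of +2.8 kcal/mol: this step lies inside that span.

For a next step of this class computed alike: add the class's median to the barrier at B3LYP-D3(BJ)/def2-SVP and allow for 0.8 kcal/mol: so near the sum came to the barrier at ωB97M-V/def2-TZVP in eight of ten or more of these steps.

This step's own sum, 54.6 kcal/mol, misses its barrier at ωB97M-V/def2-TZVP by 0.1 kcal/mol: within the allowance.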